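How high is the barrier for `CC[C:2]#[N+:6][CH2-:3].CO[C:5]#[C:1]C>>CC[C:2]1=[N:6][CH2:3][C:1](C)=[C:5]1OC`, and what does its transition state look like?

The forecaster thought the pairing of these two molecules would be a poor one. To follow that thought, look at what is drawn. C2 carries the ethyl group and is triply bonded to N6, and N6 is joined to C3, the methylene end with the formal negative charge. N6 bears the formal positive charge. In the alkyne, C5 carries the methoxy group and C1 carries the methyl group. The product is a five-membered ring with two double bonds. C2-C5 and C3-C1 are the two bonds that form.

The forecaster reasoned that a nitrile ylide would be a strongly nucleophilic partner that would seek out electron-poor alkynes. It argued that the methoxy group would push density toward C1 and leave C5 as the electrophilic end. It took C3 for the ylide's nucleophilic end, which is probably mistaken, as in such a nitrile ylide that end is usually the nitrile carbon, C2; in the forecaster's view, the drawn path would join nucleophilic C3 to nucleophilic C1 and electrophilic C2 to electrophilic C5, so the orbital match should be poor at both ends. The forecaster expected that supposed mismatch to push the barrier up, and it expected the cost of bringing two molecules together to add to the climb. For the geometry, the forecaster expected the C2-C5 contact to be the shorter of the two. It reasoned that C2 would bend and approach closely and that C5 would carry the larger lobe of the accepting orbital. The C3-C1 contact should trail somewhat behind. The forecaster judged that turning a triple bond and a dipole into this ring would be strongly downhill. It concluded that the transition state should lie early, with both forming bonds still long.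

Now let us go through what the calculation has to say, one item at a time, beginning with the kind of step in front of us.

As drawn, from left to right, this step is a 1,3-dipolar cycloaddition of a nitrile ylide to an alkyne.

Partner A is `[CH2-:3][N+:6]#[C:2]CC`, which bears C2, C3 and N6, and partner B is `C[C:1]#[C:5]OC`, which bears C1 and C5. Along the path the bonds change in one stage.

Before any energies, we need to fix what they mean. Unless something else is named, an energy here is a free energy (low modes after Grimme, 1 atm) at ωB97X-D/def2-TZVP on geometries from B3LYP-D3(BJ)/def2-SVP in the gas phase and a barrier is counted from the separated molecules.

Take the frontier orbitals next. Partner A has the HOMO of partner A at -5.3 eV at B3LYP-D3(BJ)/def2-SVP and the LUMO of partner A at -0.1 eV at B3LYP-D3(BJ)/def2-SVP. Partner B has the HOMO of partner B at -6.2 eV at B3LYP-D3(BJ)/def2-SVP and the LUMO of partner B at 1.5 eV at B3LYP-D3(BJ)/def2-SVP. Setting these against each other, the gap from the HOMO of partner B to the LUMO of partner A at B3LYP-D3(BJ)/def2-SVP, 6.1 eV, is smaller than the gap from the HOMO of partner A to the LUMO of partner B at B3LYP-D3(BJ)/def2-SVP, 6.8 eV.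

Now for the height you asked about. In the calculation, keeping the structures of the saddle point and of the minima on both sides as B3LYP-D3(BJ)/def2-SVP gave them, the barrier in free energy (low modes after Grimme, 1 atm) above the separated molecules in the gas phase is 19.9 kcal/mol at B3LYP-D3(BJ)/def2-SVP, 20.1 kcal/mol at M06-2X/6-31G(d), 20.7 kcal/mol at PBE0-D3(BJ)/def2-TZVP, 23.1 kcal/mol at ωB97X-D/6-311+G(d,p) and 24.1 kcal/mol at ωB97X-D/def2-TZVP. The blind forecast of 25.0 kcal/mol for the barrier in free energy (low modes after Grimme, 1 atm) above the separated molecules at ωB97X-D/def2-TZVP//B3LYP-D3(BJ)/def2-SVP in the gas phase was 0.9 kcal/mol too high, which counts as a hit.

You may also ask what a surrounding medium does to the climb. The barrier, counted from the separated molecules, rises by 1.6 kcal/mol on the way from the gas phase into the SMD (solvation model based on density) continuum model of toluene, at B3LYP-D3(BJ)/def2-SVP, in electronic energy. Likewise, the barrier, counted from the separated molecules, rises by 2.1 kcal/mol on the way from the gas phase into the SMD (solvation model based on density) continuum model of acetonitrile, at B3LYP-D3(BJ)/def2-SVP, in electronic energy.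

For the whole step, from the two molecules to the ring, the calculation has a -81.7 kcal/mol reaction energy at ωB97X-D/def2-TZVP//B3LYP-D3(BJ)/def2-SVP in the gas phase, in free energy (low modes after Grimme, 1 atm), between the separate, relaxed molecules of the two sides.

Let us turn to the shape of the saddle point, one new bond at a time. The optimised structure has a C2-C5 distance of 2.29 Å at the transition state. The forecast of 2.22 Å for C2-C5 was 0.07 Å too short, which counts as a hit. The second new bond appears as a C3-C1 distance of 2.83 Å. The forecast of 2.38 Å for C3-C1 was 0.45 Å too short. For comparison, the finished ring has a C2-C5 distance of 1.48 Å at the product end of the path and a C3-C1 distance of 1.51 Å.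

Distances are one measure, and bond orders are another. The charges are IAO charges and the bond orders are of Wiberg's kind, in the IAO basis, at B3LYP-D3(BJ)/def2-SVP. The saddle point carries a bond order of 0.21 for C2-C5 at the transition state and a bond order of 0.14 for C3-C1. Inside the two reacting molecules, it has a bond order of 2.52 for C5-C1 and a bond order of 1.49 for C3-N6.

That leaves your question about the look of the transition state, which comes down to how far the new bonds have come. C2-C5 has covered 20% of the way to its product bond order, and C3-C1 has covered 14% of the way to its product bond order. On average the two forming bonds stand at 17% of their change in bond order. The blind forecast that the transition state would be early holds: the saddle point is early.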